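`C[CH:5]=[N+:9]=[N-:1].FC(F)(F)[C:8]#[C:3]C(F)(F)F>>C[C@@H:5]1[N:9]=[N:1][C:3](C(F)(F)F)=[C:8]1C(F)(F)F`

`Clc1ccc([CH:5]=[N+:9]=[N-:1])cc1.FC(F)(F)[C:8]#[C:3]C(F)(F)F>>FC(F)(F)[C:8]1=[C:3](C(F)(F)F)[N:1]=[N:9][C@@H:5]1c1ccc(Cl)cc1`

Read from left to right, both reactions drawn here are of one class: each is a 1,3-dipolar cycloaddition of a diazo compound to an alkyne.

Same in both: the alkyne partner, with a triple bond C8-C3 and one trifluoromethyl group on each of those two carbons. Also the same is the diazo unit of the other partner, a chain of C5, N9 and N1 with a formal plus charge on N9 and a formal minus charge on N1. C5 is doubly bonded to N9 and carries one hydrogen.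

The bond changes are shared too. Two new bonds form, C5-C8 and N1-C3, tying the two ends of the diazo chain to the two alkyne carbons. Nothing breaks as drawn. C5-N9 drops to a single bond, and C8-C3 is drawn triple on the left and double on the right.

What differs is one group, the remaining substituent on C5. In the methyl member it is a methyl group, which makes the diazo compound diazoethane. In the 4-chlorophenyl member it is a benzene ring joined to C5 through one ring carbon, with chlorine on the ring carbon opposite. Either way the group sits directly on a reacting atom: C5 is one end of the new bond C5-C8.

Each product is a five-membered ring running C5, N9, N1, C3, C8 and back to C5, with double bonds between N9 and N1 and between C3 and C8. A trifluoromethyl group remains on each of C3 and C8. C5 now has four single bonds, to N9, C8, its hydrogen and the varied group, and is drawn as a stereocentre.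

Which barrier is the lower is said only for gaps over 1.0 kcal/mol; one set of geometries, from B3LYP-D3(BJ)/def2-SVP, serves both levels; electronic energy and the gas phase apply to every barrier here; the zero of both barriers is the separated molecules.

The barriers at M06-2X/def2-TZVP are 3.5 kcal/mol for the methyl member and 7.4 kcal/mol for the 4-chlorophenyl member: the two lie 3.9 kcal/mol apart, and the methyl member has the lower barrier.

The methyl member comes to a barrier of 2.8 kcal/mol at ωB97M-V/def2-TZVP, the 4-chlorophenyl member to one of 5.6 kcal/mol; between the two lies a gap of 2.8 kcal/mol, the methyl member being the lower.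

Between M06-2X/def2-TZVP and ωB97M-V/def2-TZVP the two barriers move by -0.7 kcal/mol (the methyl member) and -1.8 kcal/mol (the 4-chlorophenyl member); with its sign, as the 4-chlorophenyl member's barrier less the methyl member's, the gap reads +3.9 kcal/mol and then +2.8 kcal/mol: a move of 1.1 kcal/mol.

Among 412 counted pairs that 386 reactions of the class form, barriers move by 1.7 kcal/mol in the median, gaps by 0.2 kcal/mol, each taken without its sign; in eight of ten pairs the gap moves by 0.5 kcal/mol at most; counted over the 314 pairs whose gap is called at M06-2X/def2-TZVP: the same order at ωB97M-V/def2-TZVP in 297, the other order in none, too close to call in 17; this pair is one of those counted.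

Where a further pair of the class comes in, the estimate of the gap at ωB97M-V/def2-TZVP is the gap at M06-2X/def2-TZVP, to within 0.5 kcal/mol in eight cases of ten; a single barrier is another matter: its median move, 1.7 kcal/mol, is at least twice the gap's, 0.2 kcal/mol; these numbers leave aside how near either level comes to the truth.

This pair's gap moves by 1.1 kcal/mol, beyond the allowance of 0.5 kcal/mol; and the order stands: the lower barrier is the methyl member's at M06-2X/def2-TZVP and at ωB97M-V/def2-TZVP.

How often such an estimate holds was counted on some computed cases of the class; for further cases it may hold less often.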